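Let us stand where the forecaster stood. We have the drawn structures on the board and the bonds that change, and we have no number from the calculation. Here is the step as drawn: `O=c1o[cH:2][cH:7][cH:3][c:4]1F.[CH:8]#[CH:9]>>O=C1O[C@H:2]2[CH:7]=[CH:3][C@:4]1(F)[CH:8]=[CH:9]2`.

As drawn, from left to right, this step is a Diels-Alder reaction of a 2-pyrone with an alkyne.

Partner A is `O=c1o[cH:2][cH:7][cH:3][c:4]1F`, which bears C2, C3, C4 and C7, and partner B is `[CH:8]#[CH:9]`, which bears C8 and C9.

Let us read the drawing slowly. Partner A is a six-membered ring that holds one oxygen atom and a carbonyl group. C2 is bonded to the ring oxygen. C4 bears the fluorine and is bonded to the carbonyl carbon. Between them lie C7 and C3, each with its hydrogen. Partner B has no substituent at all, only one hydrogen on each of its two carbons.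

Two bonds form, C4-C8 and C2-C9. On the right of the arrow C3-C7 rises to a double bond, while C4-C3 and C7-C2 each drop to a single bond. C8-C9 is drawn triple on the left and double on the right. C2 and C4 become bridgeheads, joined by three bridges: C7 with C3, C9 with C8, and the ring oxygen with the carbonyl carbon.

Now the forecaster's line of thought, beginning with the height of the climb. The forecaster thought partner B too plain to give a strong polar push. It reasoned that the barrier would be set mostly by the cost of bending the two molecules and of breaking up the delocalized ring of partner A. It expected a climb somewhat above that of a plain diene with a plain alkyne.

The two forming bonds were thought to be unequal. The forecaster mistakenly reasoned that the ring oxygen, which in fact gives π density to C7 and C4, would make C2 the electron-rich end, and it expected C2-C9 to be the shorter bond. In the same mistaken picture, the forecaster judged C4 the more electron-poor end, given its fluorine and the neighbouring carbonyl carbon, though the carbonyl group in fact draws π density from C3 and C2. On the forecaster's reasoning, C4-C8 should be the longer one.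

The last question is where the transition state should sit on the path. The forecaster argued that the loss of ring delocalization would keep it from being very early. It concluded that the transition state would be central, midway between the two ends.

Now we turn to the calculation. The transition state has a single imaginary frequency of 540i cm-1, and the path runs in one stage.

Start at the fluorine end of partner A, where the optimised transition state has C4-C8 at 2.24 Å at the transition state. The forecast of 2.32 Å for C4-C8 came out 0.08 Å too long, which counts as a hit.

Across the ring, on the side of the ring oxygen, the structure has C2-C9 at 2.19 Å. The forecast of 2.20 Å for C2-C9 came out 0.01 Å too long, which counts as a hit.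

Where these two bonds end up, the calculation has C4-C8 at 1.52 Å at the product end of the path and C2-C9 at 1.52 Å.

Let us leave the lengths and ask how much bonding is there. For that we need a yardstick: the bond orders are of Wiberg's kind, in the IAO basis and the charges are IAO charges, at B3LYP-D3(BJ)/def2-SVP. The structure carries a C4-C8 bond order of 0.30 at the transition state and a C2-C9 bond order of 0.35. Around the ring of partner A we read a C3-C7 bond order of 1.44, a C4-C3 bond order of 1.36 and a C7-C2 bond order of 1.38. Partner B contributes a C8-C9 bond order of 2.53.

How far have the forming bonds come? C4-C8 has made 31% of its change in bond order, and C2-C9 has made 36% of its change in bond order. The two forming bonds have made 33% of their change in bond order on average. The blind forecast that the transition state would be central does not hold: this is an early transition state.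

What about the balance between the two ends? C2-C9 and C4-C8 are about equally far along at the transition state, with a synchronicity of 0.93 at the transition state.

Now the cost of all this. What follows is enthalpy at ωB97M-V/def2-TZVP on geometries from B3LYP-D3(BJ)/def2-SVP in the gas phase wherever nothing else is named, with each barrier counted from the separated molecules.

Which frontier pair lies closer? The gap from the HOMO of partner B to the LUMO of partner A at B3LYP-D3(BJ)/def2-SVP, 6.0 eV, is smaller than the gap from the HOMO of partner A to the LUMO of partner B at B3LYP-D3(BJ)/def2-SVP, 7.7 eV.

Next we split the transition state into its two partners and look at what each one pays. The 19.5 kcal/mol of electronic energy to distort partner A, the 10.8 kcal/mol of electronic energy to distort partner B and the electronic interaction energy of -12.9 kcal/mol between them add up to the barrier of 17.4 kcal/mol in electronic energy above the separated molecules at B3LYP-D3(BJ)/def2-SVP in the gas phase.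

Over the whole step the calculation has a -38.1 kcal/mol reaction energy in enthalpy between the separate, relaxed molecules of the two sides at ωB97M-V/def2-TZVP//B3LYP-D3(BJ)/def2-SVP in the gas phase.

The climb itself comes out as a 21.2 kcal/mol barrier in enthalpy above the separated molecules at ωB97M-V/def2-TZVP//B3LYP-D3(BJ)/def2-SVP in the gas phase. The blind forecast of 28.0 kcal/mol for the barrier in enthalpy above the separated molecules at ωB97M-V/def2-TZVP//B3LYP-D3(BJ)/def2-SVP in the gas phase came out 6.8 kcal/mol too high.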